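What actually happens, bond by bond, in `[CH2:3]=[O+:8][O-:4].CC(C)O[CH:6]=[CH2:9]>>CC(C)O[C@H:6]1[CH2:3][O:8][O:4][CH2:9]1`?

Let us take it slowly and begin with the bonds. Two bonds have to be made: C3-C6 and O4-C9. Neither exists on the left-hand side, and each joins one partner to the other. The labels fix which end goes where: C3 goes to C6, and O4 goes to C9.

Now read the partners. In `[CH2:3]=[O+:8][O-:4]`, C3 is a methylene carbon doubly bonded to O8; O8 carries the positive formal charge and O4, bonded to O8, carries the negative one. In `CC(C)O[CH:6]=[CH2:9]`, C6 holds the isopropoxy group through an oxygen and is doubly bonded to C9, a methylene end. Nothing on the drawing is cut outright. Instead, C3-O8 drops to a single bond, and C6-C9 drops to a single bond.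

In the product, `CC(C)O[C@H:6]1[CH2:3][O:8][O:4][CH2:9]1`, a ring of five atoms holds two neighbouring oxygens, and the isopropoxy group stands on a ring carbon. Walk around that ring and you pass C6, C3, O8, O4 and C9. The formal charges on O8 and O4 are gone from this drawing.

The step drawn here, read from left to right, is a 1,3-dipolar cycloaddition of a carbonyl oxide to an alkene.

The transition state in this calculation has the endo shape. Two conventions apply from here on. The level is B3LYP-D3(BJ)/def2-SVP in the gas phase and the energies are given in electronic energy, unless something else is named; a barrier is counted from the complex of the two partners. The bond orders are of Wiberg's kind, in the IAO basis.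

Now follow the path from the reactant end. Look at the distances C3-C6 and O4-C9. At 25% of the stretch of the path in which the bonds change the electronic energy at B3LYP-D3(BJ)/def2-SVP in the gas phase is 5.5 kcal/mol above the complex of the two partners, with C3-C6 at 2.42 Å (bond order 0.17), O4-C9 at 2.49 Å (0.14).

Where along the way does the transition state lie? The transition state comes at 37% of the stretch of the path in which the bonds change. How high is the barrier? The calculation gives a barrier of 6.4 kcal/mol in electronic energy above the complex of the two partners at B3LYP-D3(BJ)/def2-SVP in the gas phase. Beside it stands a barrier of 7.9 kcal/mol in electronic energy above the complex of the two partners at ωB97M-V/def2-TZVP//B3LYP-D3(BJ)/def2-SVP in the gas phase. How far have the bond changes come at the transition state? Judged by how far the bond changes have come at the transition state, 26% on average (under 40% early, over 60% late), the transition state is early; the per cent of the stretch says where it lies on the way, which is another measure. The path has a single stage.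

The atoms to watch next are again C3, C6, O4 and C9. At 76% of the stretch of the path in which the bonds change the electronic energy at B3LYP-D3(BJ)/def2-SVP in the gas phase is 15.7 kcal/mol below the complex of the two partners, with C3-C6 at 1.76 Å (bond order 0.81), O4-C9 at 1.93 Å (0.71). At 76% of that stretch the path is not yet at its end: the energy there lies 35.1 kcal/mol above the minimum at the product end of the path. In the calculation the step has a reaction energy of -50.8 kcal/mol in electronic energy between the minima at the two ends of the path at B3LYP-D3(BJ)/def2-SVP in the gas phase.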